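`C[CH:9]=[O:1].C[CH2:2][CH2:5]O`

Start with what you can read off the drawing. C9 is the carbonyl carbon of the aldehyde: it bears a methyl group and is doubly bonded to O1. In the alcohol, C5 bears the hydroxyl group and H5, and its neighbour C2 bears a methyl group and H2. Here is the reaction as drawn: `C[CH:9]=[O:1].C[CH2:2][CH2:5]O>>C[CH:9]([OH:1])[CH:2](C)[CH2:5]O`. What must change? Three bonds form: C2-C9, C5-H2 and H5-O1. Two bonds break: C2-H2 and C5-H5. C9-O1 drops to a single bond. H5 moves from C5 to O1, and H2 moves from C2 to C5.

What would you expect from these structures? The forecaster reasoned that these neutral hydrogen shifts on saturated carbons should need a great deal of energy. The forecaster thought that the hydroxyl group on C5 should weaken C5-H5. It expected C5-H5 to change before C2-H2. The forecaster reasoned that H2 could shift only once positive character had built up on C5. The forecaster expected a path in two stages: C2-C9 and H5-O1 would form first, and the shift of H2 would come second. The forecaster judged the transition state late, because the new C2-C9 bond should be largely made there.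

Now follow the path from the reactant end. Barriers are counted from the complex of the two partners; unless something else is named they are given in electronic energy, in the gas phase, at B3LYP-D3(BJ)/def2-SVP. For the bonds, by bond order is meant the Wiberg bond order in the IAO basis. Watch C2-C9 and the two moving hydrogens, H2 and H5: at 51% of the stretch of the path in which the bonds change the electronic energy at B3LYP-D3(BJ)/def2-SVP in the gas phase is 96.7 kcal/mol above the complex of the two partners, with C5-H2 at 1.44 Å (bond order 0.24), C2-C9 at 1.87 Å (0.52), H5-O1 at 1.40 Å (0.26), C2-H2 at 1.20 Å (0.57), C5-H5 at 1.20 Å (0.64).

Where does the transition state lie? The transition state lies at 58% of the stretch of the path in which the bonds change. The blind forecast that the transition state would be late does not hold: the several forming and breaking bonds have made 48% of their change in bond order at the transition state, on average: by that measure (under 40% early, over 60% late) it is central; where it lies on the way, in per cent of the stretch, is another measure.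

How high does the saddle stand? The calculation gives a barrier of 98.7 kcal/mol in electronic energy above the complex of the two partners at ωB97M-V/def2-TZVP//B3LYP-D3(BJ)/def2-SVP in the gas phase. Alongside it stands a barrier of 98.4 kcal/mol in electronic energy above the complex of the two partners at B3LYP-D3(BJ)/def2-SVP in the gas phase. The blind forecast of 62.0 kcal/mol for the barrier in electronic energy above the complex of the two partners at B3LYP-D3(BJ)/def2-SVP in the gas phase lies 36.4 kcal/mol under the calculated value.

And do the bonds change together or one after the other? Along the path H5-O1 and C5-H2 change together. The blind forecast that C5-H5 would change before C2-H2 along the path meets numbers that point both ways: the bond orders lean against it and put C2-H2 ahead, but late on the path C5-H5 is the longer bond, so neither leads by enough on every measure for a firm call. As for the shape of the path, the forecast that the path would run in two stages does not hold: the path runs in one stage.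

Now keep your eye on C2-H2 and C5-H5, the two bonds that break: at 92% of the stretch of the path in which the bonds change the electronic energy at B3LYP-D3(BJ)/def2-SVP in the gas phase is 56.8 kcal/mol above the complex of the two partners, with C5-H2 at 1.14 Å (bond order 0.85), C2-C9 at 1.70 Å (0.90), H5-O1 at 0.98 Å (0.78), C2-H2 at 1.63 Å (0.06), C5-H5 at 1.71 Å (0.09). The point at 92% of that stretch is not the path's end: its energy stands 63.3 kcal/mol above the minimum at the product end of the path. The step has a reaction energy in electronic energy between the minima at the two ends of the path at B3LYP-D3(BJ)/def2-SVP in the gas phase that comes to -6.5 kcal/mol.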